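A: Here is the whole step. `[CuH:4]<-1<-2(<-[P](C)(c3ccccc3[P]1(C)C)C)<-[CH2:2]=[CH:1]2[C@@H](c1c(cc(cc1)OC)OC)/C=C/c1ccccc1Br>>[Cu:4]<-1([CH2:2][CH2:1][C@H](/C=C/c2ccccc2Br)c2ccc(OC)cc2OC)<-[P](C)(c2ccccc2[P]1(C)C)C`

B: As drawn, C1-H4 forms, and Cu4-H4 and Cu4-C1 break.

A: What happens here is the shift of a hydride from copper to the inner carbon of a bound alkene.

B: What sits on the metal at the start?

A: The ligands of Cu4 at the start include bis(dimethylphosphino)benzene. Both phosphorus atoms of that chelate lend electrons to Cu4, and together with Cu4 they close a ring around the benzene edge. H4 sits directly on Cu4, and the alkene C1-C2 is held side-on by the same copper.

B: And what does the alkene carry?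

A: C2 is a bare methylene end. C1 carries a stereogenic carbon, and that carbon bears a dimethoxyphenyl ring and a bromostyryl group. At the end, Cu4 sits on C2 as a plain alkyl copper, and C1 has taken H4.

B: What about the opposite regiochemistry of this addition?

A: The direction of addition was set by the drawing and not found by the calculation, and the direction with Cu4 on C1 is not told here.

B: Might the hydride go for the styryl group or the aryl bromide instead?

A: Whether the hydride would take another group of the molecule first was not examined.

B: Then let us take the three points.

A: The energies and coordinates were obtained with OrbMol v2, which is a neural network potential; it was trained to reproduce ωB97M-V/def2-TZVPD, and a small network, taught at that level on copper hydride insertions that leave copper on the inner carbon and on like steps at other metals, but on none that leave copper on the end carbon, corrected both geometries and energies.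

B: And the electronic state?

A: All three points were computed with paired spins, as a singlet.

B: Begin with the hydride on the metal.

A: In the first minimum Cu4-H4 is 1.59 Å, at the transition state 1.62 Å.

B: And the contact between copper and the inner carbon?

A: In the first minimum Cu4-C1 is 2.19 Å, at the transition state 2.12 Å.

B: The bond being made?

A: At the saddle point C1-H4 reads 1.63 Å.

B: And the alkene itself?

A: C1-C2 moves from 1.36 Å in the first minimum to 1.42 Å at the saddle.

B: What of the second minimum?

A: Bond lengths at the end are left out, as too few were checked.

B: Then the energies.

A: The zero is the starting form, in gas-phase electronic energy.

B: The step asks for a climb of 12.4 kcal/mol to the saddle point.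

A: The barrier comes from one initial conformer.

B: And the far side of the saddle?

A: The step ends 7.9 kcal/mol below its start.

B: What do these energies leave out?

A: The electronic energies include no zero-point energy, while a hydrogen moves in this step.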